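In `O=[c:4]1[o:8][c:9](-c2ccccc2)[n:2][n:5]1-c1ccncc1>>O=[C:4]=[O:8].c1ccc([C:9]#[N+:2][N-:5]c2ccncc2)cc1` the bonds to be broken are C9-O8 and N5-C4, and no bond has to be made between atoms that were unconnected. The step drawn here, read from left to right, is a loss of carbon dioxide from a 1,3,4-oxadiazol-2(3H)-one to a nitrile imine.

The reactant holds a ring of five atoms, running from C4 through O8, C9, N2 and N5 and back to C4. C4 is the ring's carbonyl carbon: it carries an unlabelled oxygen outside the ring and is bonded to O8 and N5 within it. O8 is the ring oxygen, flanked by C4 and C9. C9 carries a phenyl group and is drawn with a double bond to N2. N2 has no substituent and is bonded to N5. N5 carries a pyridine ring, attached through the carbon opposite the pyridine nitrogen. The phenyl group remains on C9 and the pyridine ring remains on N5, and the nitrogen-nitrogen bond also remains.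

With C9-O8 and N5-C4 broken, the ring is open and the reactant has become two molecules. C4 departs with O8 and the carbonyl oxygen as carbon dioxide, in which C4-O8 rises to a double bond. The other product is an open chain of C9, N2 and N5, in which C9-N2 is drawn as a triple bond, N2 bears a formal positive charge and N5 a formal negative charge.

Both barriers are electronic energies in the gas phase, counted from the reactant at its lowest located minimum, on geometries from B3LYP-D3(BJ)/def2-SVP. 58.6 kcal/mol at M06-2X/def2-TZVP, 59.2 kcal/mol at ωB97M-V/def2-TZVP: this step's barrier moves by +0.6 kcal/mol between the two. Among the 54 steps of its class computed alike the median move is +0.7 kcal/mol; between +0.5 kcal/mol and +1.4 kcal/mol lie eight of ten: this step lies inside that span. A next step of this class computed alike: its barrier at M06-2X/def2-TZVP plus the class's median, give or take 0.7 kcal/mol, is what to expect at ωB97M-V/def2-TZVP: it held in eight of ten or more of these steps. For this step the sum is 59.3 kcal/mol and the barrier at ωB97M-V/def2-TZVP 59.2 kcal/mol: 0.1 kcal/mol apart, within the allowance; with nothing added the two barriers lie 0.6 kcal/mol apart; this step is one of the 54 steps counted.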